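Both paths start from the same two molecules. One is `CC(=O)/[CH:5]=[N+:4](/C)[O-:6]`: C5 carries an acetyl group and is double-bonded to N4, and N4 carries a methyl group, a formal positive charge and O6, which has a formal negative charge. The other is `C1CC1[C:7]#[CH:1]`: a triple bond joins the terminal C1 to C7, and C7 carries a cyclopropyl ring. On either path, C5 and O6 each take up one carbon of the triple bond and a new ring of five atoms closes. The C5-N4 double bond drops to a single bond, and the triple bond between C1 and C7 ends as a double bond in that ring.

The fork lies in which carbon goes to which end. On the substituted carbon at carbon path, `CC(=O)/[CH:5]=[N+:4](/C)[O-:6].C1CC1[C:7]#[CH:1]>>CC(=O)[C@@H:5]1[N:4](C)[O:6][CH:1]=[C:7]1C1CC1`, C5-C7 and O6-C1 form, and the cyclopropyl ring stands on the ring carbon bonded to C5, as in `CC(=O)[C@H]1C(C2CC2)=CON1C`. On the substituted carbon at oxygen path, `CC(=O)/[CH:5]=[N+:4](/C)[O-:6].C1CC1[C:7]#[CH:1]>>CC(=O)[C@@H:5]1[N:4](C)[O:6][C:7](C2CC2)=[CH:1]1`, C5-C1 and O6-C7 form, and the cyclopropyl ring stands on the ring carbon bonded to O6, as in `CC(=O)[C@H:5]1[CH:1]=[C:7](C2CC2)[O:6][N:4]1C`. Both products keep the acetyl group on C5 and the methyl group on N4. How far have the two new bonds come at each transition state? How high is each barrier? What differs between the two transition states, and between the two products?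

In both computed transition states the reacting atoms form a ring of five atoms, and the shape is s-trans: the non-reacting carbonyl group on C5 has its oxygen on the side of its bond to C5 away from the double bond C5-N4. By bond order is meant the Wiberg bond order in the IAO basis, at B3LYP-D3(BJ)/def2-SVP.

The substituted carbon at carbon path reaches a saddle point with 2.24 Å for C5-C7 and 2.02 Å for O6-C1 at the transition state of the substituted carbon at carbon path. In terms of bond order, C5-C7 has covered 32% of the way to its product bond order, and O6-C1 has covered 34% of the way to its product bond order. Turning to the substituted carbon at oxygen path, the optimised structure has 2.15 Å for C5-C1 and 2.13 Å for O6-C7 at the transition state of the substituted carbon at oxygen path. Here too the bond orders give the progress: C5-C1 has covered 35% of the way to its product bond order, and O6-C7 has covered 28% of the way to its product bond order.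

With both saddle points described, the heights come next. Unless something else is named, an energy here is an electronic energy at ωB97M-V/def2-TZVP on geometries from B3LYP-D3(BJ)/def2-SVP in the gas phase and a barrier is counted from the separated molecules. Side by side, from the substituted carbon at oxygen path to the substituted carbon at carbon path the barrier in electronic energy above the separated molecules at ωB97M-V/def2-TZVP//B3LYP-D3(BJ)/def2-SVP in the gas phase goes up by 1.1 kcal/mol, from 11.6 kcal/mol to 12.7 kcal/mol. The substituted carbon at oxygen path is favoured over the substituted carbon at carbon path, of the paths computed.

Where do the two transition states stand along their paths? The transition state is early in both paths. And how do the two new bonds compare on the substituted carbon at carbon path? At the transition state of the substituted carbon at carbon path, O6-C1 and C5-C7 are about equally far along.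

The products differ in the place of the cyclopropyl ring, and their energies can be set side by side as well: the reaction energy in electronic energy between the separate, relaxed molecules of the two sides at ωB97M-V/def2-TZVP//B3LYP-D3(BJ)/def2-SVP in the gas phase on the substituted carbon at carbon path, -48.8 kcal/mol, is higher than that on the substituted carbon at oxygen path, -51.5 kcal/mol. How does the gap in barriers look at the level of the geometries? The barrier in electronic energy above the separated molecules at B3LYP-D3(BJ)/def2-SVP in the gas phase on the substituted carbon at oxygen path, 8.3 kcal/mol, and that on the substituted carbon at carbon path, 8.5 kcal/mol, are about the same.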